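The 3-nitrophenyl member: `O=[N+]([O-])c1cccc([N:8]=[N+:6]=[N-:5])c1.C[C:7]#[C:4]Br>>C[c:7]1[n:5][n:6][n:8](-c2cccc([N+](=O)[O-])c2)[c:4]1Br`. The tert-butyl member: `CC(C)(C)[N:8]=[N+:6]=[N-:5].C[C:7]#[C:4]Br>>CC(C)(C)[n:8]1[n:6][n:5][c:7](C)[c:4]1Br`. Taken from left to right as drawn, the one reaction is a 1,3-dipolar cycloaddition of an azide to an alkyne and so is the other.

What stays the same in both: the alkyne, with methyl on C7, bromine on C4 and the triple bond C4-C7, and the azide chain N8, N6, N5, with the plus charge on N6 and the minus charge on N5. Each left-hand side is that alkyne plus one azide, two separate molecules. Each right-hand side is one molecule, built around a five-membered ring of N8, N6, N5, C7 and C4. The right-hand side has two bonds that the left-hand side lacks: N8-C4 forms and N5-C7 forms. As drawn, no bond is gone outright. C4-C7 and N6-N5 are ring bonds on the right-hand side, and the formal charges on N6 and N5 are gone.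

The one changed group is the one on N8: a 3-nitrophenyl ring in the 3-nitrophenyl member, a tert-butyl group in the tert-butyl member. Each is attached through a carbon. On the left-hand side the group sits on N8, the end nitrogen of the azide chain, an atom whose bonds change. On the right-hand side it sits on that same atom, now a ring nitrogen with N6 and C4 as neighbours. In the 3-nitrophenyl member the nitro group stands at the meta position of the aryl ring, two ring carbons along from the carbon bonded to N8.

Reaction energies are ranked with their signs, the more negative being the lower, and not ranked at 1.0 kcal/mol or less apart; neither kind of energy has structures of its own: structures and harmonic frequencies are those of B3LYP-D3(BJ)/def2-SVP; what is compared throughout is the reaction energy at B3LYP-D3(BJ)/def2-SVP in the gas phase; right-hand side less left-hand side, taken between the separate, relaxed molecules of the two sides: that is either member's reaction energy; free energy is meant at 298.15 K, with each molecule as an ideal gas at 1 atm; a product that is one molecule has less free motion than the two reactants had, and only the free energy counts that loss of entropy.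

For the reaction energy in electronic energy the calculation returns -70.4 kcal/mol for the 3-nitrophenyl member and -73.3 kcal/mol for the tert-butyl member: a difference of 2.9 kcal/mol, and the tert-butyl member lies lower.

In free energy the reaction energy of the 3-nitrophenyl member is -54.5 kcal/mol and that of the tert-butyl member -55.9 kcal/mol; the tert-butyl member's reaction energy is the lower of the two, by 1.4 kcal/mol.

The difference, the tert-butyl member's reaction energy less the 3-nitrophenyl member's, is what a formal exchange would cost or give: the tert-butyl member's reaction forwards together with the 3-nitrophenyl member's backwards.

The shifts from electronic energy to free energy are +15.9 kcal/mol (the 3-nitrophenyl member) and +17.4 kcal/mol (the tert-butyl member); that takes the difference from -2.9 kcal/mol to -1.4 kcal/mol: a change of 1.5 kcal/mol.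

For 420 pairs from 327 reactions of the class, the median shift of a reaction energy is 18.2 kcal/mol in size, the median change of a difference 0.4 kcal/mol; eight in ten differences change by 0.8 kcal/mol or less; a lower member can be named in electronic energy in 264 pairs: in free energy the same member is lower in 225, the other in none, and the call is too close in 39; this pair is part of that count.

Looking ahead to the next pair of this class, the difference in free energy can be put equal to the one in electronic energy, a rule that is off by 0.8 kcal/mol or less eight times out of ten; the lower member stays the lower in 225 of 264 pairs that can be ranked; one reaction energy alone shifts by 18.2 kcal/mol in the median, at least double the 0.4 kcal/mol of a difference; the 0.8 kcal/mol reflects how the differences scatter, not how accurate the harmonic treatment is.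

This pair: a change of 1.5 kcal/mol in the difference, outside the 0.8 kcal/mol that covers eight pairs in ten; and the tert-butyl member keeps the lower reaction energy from electronic energy to free energy.

How often such an estimate holds was counted on some computed cases of the class; for further cases it may hold less often.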